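`N[C:5]1=[C:9]([OH:4])[CH2:2]N=N1`

An amino group on C5 and a hydroxyl group on C9 stand at the two ends of the ring double bond between these carbons, and the step is drawn as `N[C:5]1=[C:9]([OH:4])[CH2:2]N=N1>>[H]/[O+:4]=[C-:9]\[C:5]1(N)N=N[CH2:2]1`. The steps classed with this one are steps that start from one molecule, taken from a public data set and computed anew; they share one pattern of bonds with it: a carbon-carbon bond forms, a carbon-carbon bond breaks, a carbon-oxygen single bond becomes a double bond and a carbon-carbon double bond becomes a single bond. The class takes in which changing bonds share an atom and leaves out all else in a structure; in size the members go up to 10 non-hydrogen atoms. The reactant `N[C:5]1=[C:9]([OH:4])[CH2:2]N=N1` is a five-membered ring built from C5, C9, C2 and two nitrogen atoms that share a double bond. C2 is a methylene carbon between C9 and one ring nitrogen; C5 links C9 to the other ring nitrogen and bears the amino group. C9 bears no hydrogen: its three neighbours are C5, C2 and the hydroxyl oxygen O4. The methylene carbon exchanges partners: the C2-C9 bond breaks and the C2-C5 bond forms. At the saddle point C2, C5 and C9 form a three-membered ring, and O4 lies outside it. The C9-O4 bond rises to a double bond, and the C9-C5 bond drops to a single bond. New in the product `[H]/[O+:4]=[C-:9]\[C:5]1(N)[CH2:2]N=N1` is a four-membered ring of C5, C2 and the two nitrogen atoms. C5 now bears the amino group and, outside that ring, C9. C9 has two neighbours, C5 and O4, and is drawn with a formal negative charge. O4, double-bonded to C9 and bearing its hydrogen, is drawn with a formal positive charge. C2, a methylene carbon, now has C5 as its carbon neighbour. Both barriers count from the minimum at the reactant end of the path, at B3LYP-D3(BJ)/def2-SVP, with geometries and harmonic frequencies of that level, as an ideal gas at 298.15 K and 1 atm; in this class one molecule passes through the saddle point. A free energy of activation holds more than the electronic barrier: the changes in zero-point energy and thermal enthalpy, and the entropy change times minus the temperature. For this step the calculation gives 89.1 kcal/mol in electronic energy and 86.9 kcal/mol in free energy: its correction is -2.2 kcal/mol. Four in five of 65 counted steps of the class show a correction from -2.2 kcal/mol to -0.6 kcal/mol, median -1.3 kcal/mol; this step's correction lies at the lower end of that range. An estimate for a further step of the class: its electronic barrier with 1.3 kcal/mol taken off, give or take 0.9 kcal/mol; at least four counted steps in five bear that out. The rule's answer for this step is 87.8 kcal/mol, the calculated barrier 86.9 kcal/mol; they part by 0.9 kcal/mol: inside the margin.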